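`C/[N:4]=[C:6](C)/[CH:8]=[C:2](/c1ccco1)[CH3:7]`

The question is how high the barrier of the step below stands, and what that number counts.

N4 carries a methyl group and is double-bonded to C6, which bears a second methyl group. C6 is joined to C8, and C8 is double-bonded to C2, which carries the furan ring and the methyl carbon C7.

The reaction as drawn is `C/[N:4]=[C:6](C)/[CH:8]=[C:2](/c1ccco1)[CH3:7]>>C[NH:4]/[C:6](C)=[CH:8]\[C:2](c1ccco1)=[CH2:7]`.

H7 leaves C7 for N4, so the H7-C7 bond breaks and the H7-N4 bond forms. C7-C2 and C8-C6 each rise to a double bond, while C2-C8 and C6-N4 each drop to a single bond.

As drawn, from left to right, this step is a [1,5] sigmatropic shift of hydrogen from a methyl group, cis to the imine carbon and facing the lone pair of nitrogen, to the nitrogen of a 1-azadiene, giving a dienamine.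

The forecaster reasoned that the hydrogen would have to span a carbon and a nitrogen set far apart in the planar reactant. The forecaster expected the chain to adopt a bent shape and the methyl group to turn a hydrogen into the ring plane. Nitrogen as the acceptor should lower the cost somewhat compared with an all-carbon chain. The furan ring and the methyl group on C6 should give small further help.

The forecaster argued that the product would trade a strong carbon-nitrogen double bond for a weaker carbon-carbon double bond plus a bond from nitrogen to hydrogen. It reasoned that the new methylene end would carry fewer substituents than the old alkene. Extended conjugation should offset part of this cost. The forecaster concluded that the product would lie somewhat above the reactant.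

Any number needs a convention first. The setting, unless another is named: electronic energy, ωB97M-V/def2-TZVP//B3LYP-D3(BJ)/def2-SVP, the gas phase, with a barrier measured from the reactant at its lowest located minimum.

For the bare electronic energy, the step has a barrier that comes to 26.4 kcal/mol in electronic energy above the reactant at its lowest located minimum at ωB97M-V/def2-TZVP//B3LYP-D3(BJ)/def2-SVP in the gas phase. The blind forecast of 31.0 kcal/mol for the barrier in electronic energy above the reactant at its lowest located minimum at ωB97M-V/def2-TZVP//B3LYP-D3(BJ)/def2-SVP in the gas phase was 4.6 kcal/mol too high.

The first correction brings a barrier that comes to 23.8 kcal/mol in electronic energy with zero-point energy above the reactant at its lowest located minimum at ωB97M-V/def2-TZVP//B3LYP-D3(BJ)/def2-SVP in the gas phase. Enthalpy is the next kind of energy, and here the step shows a barrier that comes to 23.1 kcal/mol in enthalpy above the reactant at its lowest located minimum at ωB97M-V/def2-TZVP//B3LYP-D3(BJ)/def2-SVP in the gas phase. Turning to free energy, the saddle point stands at a barrier that comes to 25.3 kcal/mol in free energy (harmonic, 1 atm) above the reactant at its lowest located minimum at ωB97M-V/def2-TZVP//B3LYP-D3(BJ)/def2-SVP in the gas phase.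

The standard state of a free energy is the reference concentration of a dissolved species, or the reference pressure of a gas, to which the value refers.

With that reference changed, the step has a barrier that comes to 25.3 kcal/mol in free energy (harmonic, 1 M) above the reactant at its lowest located minimum at ωB97M-V/def2-TZVP//B3LYP-D3(BJ)/def2-SVP in the gas phase. The treatment of the low modes comes next and gives a barrier that comes to 24.8 kcal/mol in free energy (low modes after Grimme, 1 atm) above the reactant at its lowest located minimum at ωB97M-V/def2-TZVP//B3LYP-D3(BJ)/def2-SVP in the gas phase. The same treatment on the other standard state gives a barrier that comes to 24.8 kcal/mol in free energy (low modes after Grimme, 1 M) above the reactant at its lowest located minimum at ωB97M-V/def2-TZVP//B3LYP-D3(BJ)/def2-SVP in the gas phase.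

The starting point of the count is a choice as well. The minimum at the reactant end of the path serves as a zero of its own, and from there the step has a barrier that comes to 26.7 kcal/mol in electronic energy above the minimum at the reactant end of the path at ωB97M-V/def2-TZVP//B3LYP-D3(BJ)/def2-SVP in the gas phase.

The step leads to the dienamine. It shows a reaction energy that comes to 2.0 kcal/mol in electronic energy between the reactant and the product, each at its lowest located minimum at ωB97M-V/def2-TZVP//B3LYP-D3(BJ)/def2-SVP in the gas phase. The blind forecast of 4.0 kcal/mol for the reaction energy in electronic energy between the reactant and the product, each at its lowest located minimum at ωB97M-V/def2-TZVP//B3LYP-D3(BJ)/def2-SVP in the gas phase was 2.0 kcal/mol too high, which counts as a hit. The path has a reaction energy that comes to 3.9 kcal/mol in electronic energy between the minima at the two ends of the path at ωB97M-V/def2-TZVP//B3LYP-D3(BJ)/def2-SVP in the gas phase. The same path carries a reaction energy that comes to 3.8 kcal/mol in electronic energy between the minima at the two ends of the path at B3LYP-D3(BJ)/def2-SVP in the gas phase.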